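`F[C:4]1=[CH:2][C@@H:7]([SiH3:9])[CH:8]=[CH:5]1`

The ring is five-membered and holds a single saturated carbon. That carbon is C7, and it carries the silyl group and one hydrogen. The ring neighbours of C7 are C2 and C8. Each of these two carbons bears one hydrogen and is doubly bonded onward, C2 to C4 and C8 to C5. The fluorine sits on C4, which is joined to C2 and to C5 and so stands two bonds away from C7. Nothing but hydrogen stands on C5.

What does the step do to this ring? As drawn it reads `F[C:4]1=[CH:2][C@@H:7]([SiH3:9])[CH:8]=[CH:5]1>>F[C:4]1=[CH:5][C@H:8]([SiH3:9])[CH:7]=[CH:2]1`. Si9-C8 forms and Si9-C7 breaks, so the silyl group passes from C7 to its neighbour C8. In the same step C7-C2 rises to a double bond and C5-C4 rises to a double bond, while C8-C5 drops to a single bond and C4-C2 drops to a single bond. C8 ends up as the saturated carbon, bearing the silyl group and one hydrogen, and the fluorine stays on C4. Read around the ring from C4, both structures run through a double bond to a carbon with one hydrogen and then to the carbon with the silyl group. The step drawn here, read from left to right, is a [1,5]-sigmatropic shift of a silyl group around a cyclopentadiene ring.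

What can be expected from these structures alone? The forecaster pictured the silicon sliding across the ring with partial bonds to C7 and C8 at the transition state. It argued that silicon would be large and polarisable enough to bridge two carbons at once. It also reasoned that the silicon would never lose contact with the ring, so the barrier should stay below the cost of cleaving a bond to silicon outright. The forecaster assumed that the fluorine on C4 would lie symmetrically with respect to C7 and C8. Reactant and product would then match in energy, and nothing would pull the transition state toward either end. A central transition state should result, with the breaking and the forming bond equal in length. The two bonds should change together in a single concerted motion, and no intermediate should appear along the way. A fluorine so remote should disturb the diene only slightly. It guessed a value for the barrier from these considerations.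

What is there to look at along the path? The eye goes to the silicon atom and its two ring carbons, C7 and C8. For the energies to come, barriers are counted from the minimum at the reactant end of the path; unless something else is named they are given in electronic energy, in the gas phase, at B3LYP-D3(BJ)/def2-SVP. For the bonds, bond orders are Wiberg bond orders in the IAO basis. Take Si9 with its two ring carbons near the start of the stretch. 1% into the stretch of the path in which the bonds change, the electronic energy at B3LYP-D3(BJ)/def2-SVP in the gas phase stands at 2.3 kcal/mol above the minimum at the reactant end of the path; Si9-C8 is 2.58 Å long (bond order 0.07), Si9-C7 is 1.94 Å long (0.78).

Where on the path does the transition state lie? The transition state lies at 50% of the stretch of the path in which the bonds change. And what do the two bonds to silicon look like at that place? 50% into the stretch of the path in which the bonds change, the electronic energy at B3LYP-D3(BJ)/def2-SVP in the gas phase stands at 14.9 kcal/mol above the minimum at the reactant end of the path; Si9-C8 is 2.16 Å long (bond order 0.43), Si9-C7 is 2.16 Å long (0.43). The blind forecast that the transition state would be central holds: judged by how far the bond changes have come, the transition state is central.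

How high is that summit? The calculation gives a barrier in electronic energy above the minimum at the reactant end of the path at B3LYP-D3(BJ)/def2-SVP in the gas phase that comes to 14.9 kcal/mol. Beside it stands a barrier in electronic energy above the minimum at the reactant end of the path at ωB97M-V/def2-TZVP//B3LYP-D3(BJ)/def2-SVP in the gas phase that comes to 13.7 kcal/mol. On the height of the climb, the blind forecast of 15.0 kcal/mol for the barrier in electronic energy above the minimum at the reactant end of the path at B3LYP-D3(BJ)/def2-SVP in the gas phase came out 0.1 kcal/mol too high, which counts as a hit.

Past the summit, what do the same two bonds look like? 73% into the stretch of the path in which the bonds change, the electronic energy at B3LYP-D3(BJ)/def2-SVP in the gas phase stands at 8.9 kcal/mol above the minimum at the reactant end of the path; Si9-C8 is 1.99 Å long (bond order 0.71), Si9-C7 is 2.38 Å long (0.16). The point at 73% of that stretch is not the path's end: its energy stands 8.9 kcal/mol above the minimum at the product end of the path. The step has a reaction energy in electronic energy between the minima at the two ends of the path at B3LYP-D3(BJ)/def2-SVP in the gas phase that comes to 0.0 kcal/mol.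

Do the two bonds to silicon change together, or one after the other? Si9-C8 reaches half of its change at 50% of the stretch of the path in which the bonds change. Si9-C7 reaches half of its change at 50% of that stretch. As for their sequence, the blind forecast that the two bonds would change together along the path is left without a verdict here. And the overall shape of the path? The forecast that the path would run in one stage holds: along the path the bonds change in one stage.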